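The forecaster thought at once of a cycloaddition in which a four-carbon chain adds across the double bond of an ester-bearing alkene. Let us put the two molecules on the board before we follow that thought: partner A is `[CH2:6]=[CH:2]/[CH:5]=[CH:7]/F`, which bears C2, C5, C6 and C7, and partner B is `[CH2:1]=[CH:3]C(=O)OC`, which bears C1 and C3. As drawn, fluorine sits on C7, the ester group sits on C3, and C6 and C1 are the two methylene ends. C6-C3 forms and C7-C1 forms, so a six-membered ring closes in the product `COC(=O)[C@@H]1CC=C[C@H](F)C1`.

Now the reasoning from the structures alone. The forecaster reasoned that the ester group would pull electron density out of its alkene, and that the alkene should therefore react best with the ends of the four-carbon chain. It reasoned that fluorine would leave C6 as the more nucleophilic end of that chain, while C7 should be the less nucleophilic one. To the forecaster this pairing looked mismatched, and the mismatch was expected to add something to the barrier. The forecaster argued that joining two molecules into one should bring an entropy cost on top of the electronic barrier. For the geometry, the forecaster expected unequal forming bonds, with C7-C1 guessed as the shorter contact and C6-C3 as the longer one. The forecaster concluded that the transition state would be central.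

We turn to the calculation, and we begin with geometry. The reacting atoms form a ring of six atoms in an endo arrangement, with the ester carbonyl group s-cis to the C3-C1 double bond, and the path runs in one stage. The saddle point is marked by a single imaginary frequency of 470i cm-1. We take the contact at the ester-bearing carbon, where the optimised structure has C6-C3 measuring 2.39 Å at the transition state. On this distance, the forecast of 2.32 Å for C6-C3 was 0.07 Å too short, which counts as a hit. Then the contact at the fluorine-bearing carbon, for which we find C7-C1 measuring 2.13 Å. The forecast of 2.17 Å for C7-C1 was 0.04 Å too long, which counts as a hit. For scale we can write beside them C6-C3 measuring 1.56 Å at the product end of the path and C7-C1 measuring 1.54 Å.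

How far have the bonds come? We need a convention here: charges are IAO charges and bond orders are Wiberg bond orders in the IAO basis, at B3LYP-D3(BJ)/def2-SVP. Between the two molecules the analysis yields a bond order of 0.28 for C6-C3 at the transition state and a bond order of 0.40 for C7-C1. Inside the chain and the alkene we read a bond order of 1.55 for C6-C2, a bond order of 1.43 for C5-C7 and a bond order of 1.49 for C3-C1, and for the middle bond of the chain a bond order of 1.36 for C2-C5. Expressed as progress, on average the two forming bonds stand at 34% of their change in bond order. As to where the saddle point lies along the way, the blind forecast that the transition state would be central does not hold: the transition state is early. On the flow of electrons between the molecules, partner A has given up 0.09 e of charge at the transition state.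

How high is the climb? Another convention goes on the board: unless something else is named, an energy here is a free energy (low modes after Grimme, 1 atm) at ωB97M-V/def2-TZVP on geometries from B3LYP-D3(BJ)/def2-SVP in the gas phase, and a barrier is counted from the separated molecules. At the level of the geometry we have a barrier of 10.4 kcal/mol in electronic energy above the separated molecules at B3LYP-D3(BJ)/def2-SVP in the gas phase. We can take that number apart. Bending the chain costs 19.1 kcal/mol of electronic energy to distort partner A into its transition-state shape at B3LYP-D3(BJ)/def2-SVP in the gas phase. The alkene asks for 8.0 kcal/mol of electronic energy to distort partner B into its transition-state shape at B3LYP-D3(BJ)/def2-SVP in the gas phase. Against these stands an electronic interaction energy of -16.6 kcal/mol between the two distorted partners at the transition state at B3LYP-D3(BJ)/def2-SVP in the gas phase. For the whole reaction the calculation gives a -28.7 kcal/mol reaction energy in free energy (low modes after Grimme, 1 atm) between the separate, relaxed molecules of the two sides at ωB97M-V/def2-TZVP//B3LYP-D3(BJ)/def2-SVP in the gas phase. And the number we have been walking toward is a barrier of 32.7 kcal/mol in free energy (low modes after Grimme, 1 atm) above the separated molecules at ωB97M-V/def2-TZVP//B3LYP-D3(BJ)/def2-SVP in the gas phase. Concerning that height, the blind forecast of 26.0 kcal/mol for the barrier in free energy (low modes after Grimme, 1 atm) above the separated molecules at ωB97M-V/def2-TZVP//B3LYP-D3(BJ)/def2-SVP in the gas phase was 6.7 kcal/mol too low.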